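For the step `C[N+:7]([C-:2](c1cccc([N+](=O)[O-])c1)[CH:9]=[CH2:3])=[CH2:1]>>C[N:7]1[C:2](c2cccc([N+](=O)[O-])c2)=[CH:9][CH2:3][CH2:1]1`, which bonds change, how far does the barrier depend on the kind of calculation, and what is to be allowed for on a next step of the same class? As drawn, from left to right, this step is a 1,5-electrocyclisation of a C-vinyl azomethine ylide.

The one new bond to be made is C1-C3, between the two methylene ends of the reactant. Three other bonds change while their atoms stay joined: N7-C1 drops to a single bond, C9-C3 drops to a single bond, and C2-C9 rises to a double bond. No bond breaks.

In the reactant `[CH2:3]=[CH:9][C-:2](c1cccc([N+](=O)[O-])c1)[N+:7](=[CH2:1])C`, the five atoms C1, N7, C2, C9 and C3 form an open chain. N7 carries the formal positive charge and a methyl group, and it is joined to C1 by a double bond and to C2 by a single bond. C1 bears two hydrogens. C2 carries the formal negative charge and no hydrogen; its three neighbours are N7, C9 and an aryl group. That aryl group is a benzene ring with a nitro group meta to the ring carbon bonded to C2, and none of the bonds of this group changes. C9 bears one hydrogen and is doubly bonded to C3, which bears two hydrogens.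

The product `C[N:7]1[CH2:1][CH2:3][CH:9]=[C:2]1c1cccc([N+](=O)[O-])c1` holds a ring of five atoms, closed by the new C1-C3 bond. N7 is now a neutral ring nitrogen that keeps its methyl group. C2 is neutral too, and it bears the aryl group and the new double bond to C9. C1 and C3 are now adjacent methylene groups of the ring.

On geometries from B3LYP-D3(BJ)/def2-SVP throughout: electronic energies in the gas phase, with barriers from the reactant at its lowest located minimum. From M06-2X/def2-TZVP to ωB97M-V/def2-TZVP this step's barrier goes from 12.0 kcal/mol to 9.9 kcal/mol: by -2.1 kcal/mol. Eight of ten of the 93 steps of its class computed alike show a move between -2.4 kcal/mol and -1.4 kcal/mol, with a median of -1.6 kcal/mol: this step lies inside that span. What to allow for on a next step of this class computed alike: 0.8 kcal/mol around the barrier at M06-2X/def2-TZVP with the class's median added, as in eight of ten or more of these steps. On this step itself 12.0 kcal/mol with the median added gives 10.4 kcal/mol, 0.5 kcal/mol from the 9.9 kcal/mol at ωB97M-V/def2-TZVP: within that allowance; with nothing added the two barriers lie 2.1 kcal/mol apart; this step is one of the 93 steps counted.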